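`C[N:3]1[C@H:4]2[C@H]3C[C@@H:2]1[C@H:5]32`

In this step a methyl group sits on N3, and a single hydrogen sits on each of C2, C4 and C5: `C[N:3]1[C@H:4]2[C@H]3C[C@@H:2]1[C@H:5]32>>C/[N:3]=[CH:2]\CC1[CH:4]=[CH:5]1`. The steps of its class are taken from two public data sets and computed anew: those in which the same pattern of bonds between the same elements forms, breaks and changes in order. The reactant is a neutral tertiary amine locked into three rings, with nitrogen as its one heteroatom. N3 is joined to the methyl group, to C2 and to C4. C5 is the hub of the carbon framework: it is bonded to C2, to C4 and to an unlabelled methine carbon. That methine carbon is also bonded to C4, and this closes a three-membered ring of carbons. N3, C2, C5 and C4 make up a four-membered ring that holds the nitrogen. Next to C2 stands a methylene group, the one carbon of the framework with two hydrogens, and it bridges C2 to the methine carbon. Neither the methine carbon nor the methylene group takes part in the bond changes: both keep their bonds. Two bonds break: C2-C5 breaks and N3-C4 breaks. N3-C2 rises to a double bond, and C4-C5 rises to a double bond. What is new in the product is an imine, with N3 bearing the methyl group and C2 bearing its hydrogen and the methylene group, and a cyclopropene ring, with C4 and C5 each bearing one hydrogen. The methylene group ties that ring, through the methine carbon, to C2. At the saddle point the reacting atoms N3, C2, C5 and C4 form a ring of four atoms. On geometries from B3LYP-D3(BJ)/def2-SVP throughout: electronic energies in the gas phase, with barriers from the minimum at the reactant end of the path. From B3LYP/def2-SVP to B3LYP-D3(BJ)/def2-SVP this step's barrier goes from 88.9 kcal/mol to 88.5 kcal/mol: by -0.4 kcal/mol. Over 85 steps of the class, computed alike, that change has a median of -0.5 kcal/mol; its middle eight tenths run from -0.8 kcal/mol to +0.1 kcal/mol: this step lies inside that span. Between B3LYP/def2-SVP and B3LYP-D3(BJ)/def2-SVP the class's median move is small, -0.5 kcal/mol: on a next step of this class computed alike it is the allowance that counts: 0.6 kcal/mol around the barrier at B3LYP/def2-SVP with the median added, as in eight of ten or more of these steps. This step's own sum, 88.4 kcal/mol, misses its barrier at B3LYP-D3(BJ)/def2-SVP by 0.1 kcal/mol: within the allowance; taken as it is, the barrier at B3LYP/def2-SVP misses that at B3LYP-D3(BJ)/def2-SVP by 0.4 kcal/mol; this step is one of the 85 steps counted.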